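How high is the barrier for losing the two-carbon bridge from this bicyclic compound, and where on the path does the transition state stand?

Good question; let us take it slowly and begin with the drawing. Here is the reaction, with labels on the reacting atoms: `CO[C@:3]12[CH:1]=[CH:5][C@H:2]([CH2:11][CH2:10]1)[C:4](C#N)=[C:9]2C#N>>CO[c:3]1[cH:1][cH:5][cH:2][c:4](C#N)[c:9]1C#N.[CH2:11]=[CH2:10]`. Look at the two bridgehead carbons. C3 carries a methoxy group and is joined to C1, C9 and C10. C2 carries a single hydrogen and is joined to C5, C4 and C11. Three bridges link these two carbons. One is made of C1 and C5, joined by a double bond, with a hydrogen on each. Another is made of C9 and C4, also joined by a double bond, and each of these carbons carries a cyano group; C9 is bonded to C3, and C4 is bonded to C2. The third is made of C10 and C11, two methylene groups joined by a single bond. Any two of the three bridges, with the two bridgehead carbons, make a six-membered ring.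

Now compare the two sides of the arrow. Two bonds break as drawn, C3-C10 and C2-C11. C10 and C11 leave as `C=C`. The ring of C3, C1, C5, C2, C4 and C9 stays as the arene `CO[c:3]1[cH:1][cH:5][cH:2][c:4](C#N)[c:9]1C#N`, where C3 keeps the methoxy group and C4 and C9 keep the cyano groups. As drawn, from left to right, this step is a retro-Diels-Alder loss of an alkene from a bicyclooctadiene to an arene.

Two conventions apply to everything that comes: unless something else is named, barriers are counted from the minimum at the reactant end of the path and given in electronic energy, in the gas phase, at B3LYP-D3(BJ)/def2-SVP, and by bond order is meant the Wiberg bond order in the IAO basis.

Now walk along the path, with your eye on C3-C10 and C2-C11: at 4% of the stretch of the path in which the bonds change, the electronic energy at B3LYP-D3(BJ)/def2-SVP in the gas phase is 6.9 kcal/mol above the minimum at the reactant end of the path, with C3-C10 at 1.76 Å (bond order 0.83), C2-C11 at 1.63 Å (0.91).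

Where does the transition state lie? The transition state lies at 44% of the stretch of the path in which the bonds change. What do C3-C10 and C2-C11 look like there? At 44% of the stretch of the path in which the bonds change, the electronic energy at B3LYP-D3(BJ)/def2-SVP in the gas phase is 25.9 kcal/mol above the minimum at the reactant end of the path, with C3-C10 at 2.15 Å (bond order 0.42), C2-C11 at 2.01 Å (0.52).

How high is that climb? It comes out as a barrier of 25.9 kcal/mol at B3LYP-D3(BJ)/def2-SVP in the gas phase, in electronic energy, above the minimum at the reactant end of the path. Beside it stands a barrier of 32.7 kcal/mol at ωB97M-V/def2-TZVP//B3LYP-D3(BJ)/def2-SVP in the gas phase, in electronic energy, above the minimum at the reactant end of the path.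

How far along is the transition state when judged by the two breaking bonds? The two breaking bonds have made 50% of their change in bond order at the transition state, on average: by that measure (under 40% early, over 60% late) it is central; where it lies on the way, in per cent of the stretch, is another measure. Along the path the bonds change in one stage.

Then look again at C3-C10 and C2-C11: at 97% of the stretch of the path in which the bonds change, the electronic energy at B3LYP-D3(BJ)/def2-SVP in the gas phase is 5.8 kcal/mol above the minimum at the reactant end of the path, with C3-C10 at 2.60 Å (bond order 0.05), C2-C11 at 2.58 Å (0.06). The path goes on beyond the point at 97% of that stretch: the energy there is still 13.7 kcal/mol above the minimum at the product end of the path. The step has a reaction energy of -7.9 kcal/mol at B3LYP-D3(BJ)/def2-SVP in the gas phase, in electronic energy, between the minima at the two ends of the path.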